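`[H]/N=[CH:6]\[CH:5]=[C:8](\N)[O:3]C`

C6-O3 has to be made, and C5-C6 and C8-O3 have to be broken: where do those atoms sit? Here is the step as drawn: `[H]/N=[CH:6]\[CH:5]=[C:8](\N)[O:3]C>>[H]/N=[CH:6]\[O:3]C.N[C:8]#[CH:5]`. The bonds that change in this step: a carbon-oxygen bond forms, a carbon-carbon bond breaks, a carbon-oxygen bond breaks and a carbon-carbon double bond becomes a triple bond; the members of its class, steps that start from one molecule, drawn from a public data set and recomputed here, share this pattern. In the steps of one class the same bonds change and the same ones share an atom; the members have at most 10 non-hydrogen atoms.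

Look at the reactant, `[H]/N=[CH:6]\[CH:5]=[C:8](\N)[O:3]C`, an open chain. One end of it is an imine: a nitrogen bearing a hydrogen is double-bonded to C6, and C6 carries one hydrogen of its own. C6 is joined by a single bond to C5, which carries one hydrogen and a double bond to C8. What sits on C8? Two groups: an amino group and the oxygen O3, and O3 bears a methyl group. In the reactant, C6 and O3 are linked only through C5 and C8. At the saddle point, the calculation has the reacting atoms C6, O3, C8 and C5 in a ring of four atoms. What comes out? Two molecules. In `[H]/N=[CH:6]\[O:3]C`, the new C6-O3 bond gives C6 a methoxy group beside its imine nitrogen and its hydrogen. In `[CH:5]#[C:8]N`, C8-C5 rises to a triple bond, with the amino group on C8 and one hydrogen on C5.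

Both barriers are electronic energies in the gas phase, counted from the minimum at the reactant end of the path, on geometries from B3LYP-D3(BJ)/def2-SVP. This step's barrier is 88.1 kcal/mol at B3LYP/def2-SVP and 88.2 kcal/mol at B3LYP-D3(BJ)/def2-SVP: it moves by +0.1 kcal/mol. Among the 87 steps of its class computed alike the median move is +0.1 kcal/mol; between -0.6 kcal/mol and +0.7 kcal/mol lie eight of ten: this step lies inside that span. In the median the class hardly moves, by +0.1 kcal/mol: what matters is the allowance; for a next step of this class computed alike, add the class's median to its barrier at B3LYP/def2-SVP and allow 0.7 kcal/mol either way for the barrier at B3LYP-D3(BJ)/def2-SVP: the sum lay that near in eight of ten or more of the steps counted. Left as it stands, this step's 88.1 kcal/mol at B3LYP/def2-SVP lies 0.1 kcal/mol from its barrier at B3LYP-D3(BJ)/def2-SVP; once the median is added the distance is 0.0 kcal/mol (the sum: 88.2 kcal/mol): within the allowance. This step is itself among the 87 steps counted.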